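`C/[C:8]([O:3][C:1](N)=O)=[NH+:2]/[CH-:4]O`

Let us put the bond changes on the board. C4-C1 forms. C1-O3 breaks. That is the whole list of bonds that form or break, so what we are looking at is the move of one carbon, C1, from an oxygen to a carbon.

Here is the starting structure with its labels: `C/[C:8]([O:3][C:1](N)=O)=[NH+:2]/[CH-:4]O`. C1 is the carbonyl carbon of the carbamoyl group, and it hangs on O3. O3 in turn sits on C8, which carries a methyl group and a double bond to N2. N2 bears a hydrogen and a formal positive charge. Its other neighbour is C4, which carries a hydroxyl group and a formal negative charge. Now the product: `C[C:8](=[O:3])[NH:2][CH:4](O)[C:1](N)=O`. C1 has landed on C4, O3 has become the oxygen of a carbonyl group on C8, and N2 is a plain amide nitrogen between C8 and C4, with no formal charges left anywhere.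

We count the atoms that take part: C4, N2, C8, O3, C1, and back to C4 through the new bond. So the reacting atoms form a ring of five atoms at the transition state.

What do we want to know? Where on the path does the transition state lie? How high is it? And where do the two bonds at C1 stand at the top, and again on the way to the product?

Two conventions before we go on. For the energies, the level is B3LYP-D3(BJ)/def2-SVP in the gas phase and the energies are given in electronic energy, unless something else is named; a barrier is counted from the minimum at the reactant end of the path. For the bonds, by bond order is meant the Wiberg bond order in the IAO basis, by charge the IAO charge.

We start at the top of the path and look at C1, with its old partner O3 on one side and its new partner C4 on the other. The calculation finds that at 21% of the stretch of the path in which the bonds change the electronic energy at B3LYP-D3(BJ)/def2-SVP in the gas phase is 11.1 kcal/mol above the minimum at the reactant end of the path, with C4-C1 at 2.44 Å (bond order 0.21), C1-O3 at 1.52 Å (0.73). As for the place of the saddle point, judged by how far the bond changes have come, the transition state is early.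

For the height of the climb the calculation gives an 11.1 kcal/mol barrier in electronic energy above the minimum at the reactant end of the path at B3LYP-D3(BJ)/def2-SVP in the gas phase. With the same geometries and a second functional it gives an 8.1 kcal/mol barrier in electronic energy above the minimum at the reactant end of the path at ωB97M-V/def2-TZVP//B3LYP-D3(BJ)/def2-SVP in the gas phase.

How do the two bonds at C1 run through their change? For the new bond, C4-C1 reaches half of its change at 38% of the stretch of the path in which the bonds change. For the old one, C1-O3 reaches half of its change at 38% of that stretch. As for the shape of the whole, the path has a single stage.

Now we move on toward the product end and look at the same three atoms again: how long is the contact from C1 to C4 there, what is left between C1 and O3, and where is the energy? The calculation finds that at 74% of the stretch of the path in which the bonds change the electronic energy at B3LYP-D3(BJ)/def2-SVP in the gas phase is -21.6 kcal/mol above the minimum at the reactant end of the path, with C4-C1 at 1.83 Å (bond order 0.76), C1-O3 at 2.07 Å (0.14).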